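`CCC[C:9](CCC)=[C:7]=O.C[C:2]#[CH:4]`

The bonds C9-C4 and C7-C2 have to be made in `CCC[C:9](CCC)=[C:7]=O.C[C:2]#[CH:4]>>CCC[C:9]1(CCC)[C:7](=O)[C:2](C)=[CH:4]1`. Nothing is broken outright: two drawn bonds change their order and stay in place. C9-C7 drops to a single bond, and C2-C4 drops to a double bond. Each new bond joins a carbon of one molecule to a carbon of the other.

As drawn, from left to right, this step is a [2+2] cycloaddition of a ketene with an alkyne to a cyclobutenone.

What is the ketene? Its chain runs from C9 through C7 to oxygen, with a double bond at each link. C7 therefore carries no substituent beyond its two double bonds. C9 bears two propyl groups, each an unbranched chain of three carbons, and it has no hydrogen.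

What is the alkyne? It is propyne, with a triple bond between C2 and C4. C2 bears a methyl group, and C4 is the terminal carbon and bears a hydrogen. The two ends of the triple bond differ, so two pairings with the ketene can be drawn.

Which pairing does this step take? C4, with its hydrogen, bonds to C9, and C2, with its methyl group, bonds to C7. The carbon-oxygen double bond at C7 stands on both sides of the arrow.

What is new in the product? A four-membered ring of C9, C7, C2 and C4 has appeared. C7 is now a ring ketone carbon, C9 has four carbon neighbours, and the ring double bond lies between C2 and C4.

Counted from the separated molecules: electronic energies, gas phase, geometries from B3LYP-D3(BJ)/def2-SVP throughout. +6.5 kcal/mol: by so much this step's barrier moves from B3LYP-D3(BJ)/def2-SVP, 24.8 kcal/mol, to ωB97M-V/def2-TZVP, 31.3 kcal/mol. The class's own record, 70 steps computed alike: a median move of +6.7 kcal/mol, eight of ten from +5.8 kcal/mol to +8.1 kcal/mol: this step lies inside that span. For a next step of this class computed alike: add the class's median to the barrier at B3LYP-D3(BJ)/def2-SVP and allow for 1.4 kcal/mol: in eight of ten or more of these steps the sum lay that near the barrier at ωB97M-V/def2-TZVP. For this step the sum is 31.5 kcal/mol and the barrier at ωB97M-V/def2-TZVP 31.3 kcal/mol: 0.2 kcal/mol apart, within the allowance; taken as it is, the barrier at B3LYP-D3(BJ)/def2-SVP misses that at ωB97M-V/def2-TZVP by 6.5 kcal/mol; this step is one of the 70 steps counted.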